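Start with what the forecaster could see, and what it could not. It saw the two drawn structures, the open acid amide `N[C:3](C[C:8](=O)[OH:6])=[O:9]` and the ring product `N[C:3]1([OH:6])C[C:8](=O)[O:9]1`, and it was told which bonds change. It saw no energy, no length and no bond order from the calculation. You are now in the same position, so read the drawing with me.

What has to happen? C3 is the amide carbon, with the amino group on it and a double bond to O9. C8 is the acid carbon, and it bears the hydroxyl oxygen O6. One methylene group links C3 to C8. In the product the hydroxyl group sits on C3, so C3-O6 forms and C8-O6 breaks. O9 ends up on C8, so C8-O9 forms, and a lactone ring of four atoms is closed. C3-O9 drops to a single bond. The reacting atoms C3, O6, C8 and O9 make a ring of four atoms at the saddle point.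

How did the forecaster go on from there? The forecaster pictured both oxygens bridging the same two carbons at one moment, with the methylene group tying those carbons as well. It reasoned that two carbonyl pi systems would be given up while the new single bonds would be only partly made, but that count is mistaken: only the amide C3-O9 pi bond is lost, and C8 keeps its carbonyl in the lactone. The forecaster judged the product to be much less stable than the open acid amide. From the compact saddle and the costly reaction it expected a very large barrier, above that of ordinary acyl transfers. The forecaster argued that a product lying so high should give a late transition state, one that would look like the product. It therefore expected the new C3-O6 bond to be fairly far made, and it expected the old C8-O6 bond to be stretched but still unbroken.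

Now the calculation, and geometry comes before energy. How long is the new bond to the hydroxyl oxygen? The optimised saddle point has a C3-O6 distance of 1.77 Å at the transition state, against a C3-O6 distance of 1.38 Å at the product end of the path. On this length, the blind forecast of 1.85 Å for C3-O6 at the transition state came out 0.08 Å too long, which counts as a hit. And the bond that has to go? It starts from a C8-O6 distance of 1.35 Å at the reactant end of the path, and the saddle point shows a C8-O6 distance of 1.96 Å at the transition state. The forecast of 1.75 Å for C8-O6 came out 0.21 Å too short. The ring-closing contact completes the set of distances: C8-O9 at the transition state, 1.89 Å, is shorter than C8-O6, 1.96 Å. You can check that this structure is a proper saddle point, for it has a single imaginary frequency of 536i cm-1.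

How high does the molecule have to go? You need a convention for that question: barriers are counted from the minimum at the reactant end of the path; unless something else is named they are given in electronic energy, in the gas phase, at M06-2X/def2-TZVP//B3LYP-D3(BJ)/def2-SVP. The product end of the path lies at a 24.8 kcal/mol reaction energy in electronic energy between the minima at the two ends of the path at M06-2X/def2-TZVP//B3LYP-D3(BJ)/def2-SVP in the gas phase. The climb to the saddle point comes out as a barrier of 79.9 kcal/mol in electronic energy above the minimum at the reactant end of the path at M06-2X/def2-TZVP//B3LYP-D3(BJ)/def2-SVP in the gas phase. For the height, then, the blind forecast of 68.0 kcal/mol for the barrier in electronic energy above the minimum at the reactant end of the path at M06-2X/def2-TZVP//B3LYP-D3(BJ)/def2-SVP in the gas phase came out 11.9 kcal/mol too low.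

One question is left: where on the way from reactant to product does the saddle point stand? Lengths alone do not answer that, so you turn to bond orders, and here the bond orders are of Wiberg's kind, in the IAO basis and the charges are IAO charges, at B3LYP-D3(BJ)/def2-SVP. Take the three bonds one at a time. For the new bond at the amide carbon, C3-O6 has made 48% of its change in bond order at the transition state. For the ring closure, C8-O9 has made 39% of its change in bond order. For the bond at the acid carbon, C8-O6 has made 69% of its change in bond order. In the calculation, the three forming and breaking bonds have made 52% of their change in bond order on average. With that average before you, the blind forecast that the transition state would be late does not hold: the saddle point is central.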